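`C[N+:2](C)([O-:3])[CH2:9][C:4]#[C:8]C1CCCC1>>C[N:2](C)[O:3][C:8](C1CCCC1)=[C:4]=[CH2:9]`

`C[N+:2](C)([O-:3])[CH2:9][C:4]#[C:8]c1ccco1>>C[N:2](C)[O:3][C:8](c1ccco1)=[C:4]=[CH2:9]`

The two reactions drawn here belong to one class: read from left to right, each is a [2,3] shift of propargylamine N-oxides to O-allenyl hydroxylamines.

Same in both: N2 carries two methyl groups, O3 and C9, with a formal plus on N2 and a formal minus on O3. C9 is a methylene joined to C4, and C4 is triple-bonded to C8. In the cyclopentyl member and the 2-furyl member alike, C8-O3 forms and C9-N2 breaks. The nitrogen-oxygen bond stays. C4-C9 rises to a double bond, and C8-C4, drawn triple on the left, is drawn double on the right.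

The one change is the group on C8: a cyclopentyl group in the cyclopentyl member, a 2-furyl group in the 2-furyl member. C8 is itself a reacting atom, the one that gains the new bond to O3, and the changed group sits directly on it. The cyclopentyl ring is five saturated carbons, attached through one of them. The 2-furyl ring has four carbons and one oxygen, with two ring double bonds, and is attached through the carbon next to the ring oxygen.

Each member ends as an O-allenyl hydroxylamine carrying its group on C8. C9 is now a terminal methylene, C4 the middle allene carbon, and O3 links C8 to a neutral N2 that keeps its two methyl groups.

The barriers are given in electronic energy, all of them at B3LYP-D3(BJ)/def2-SVP; both members' barriers are counted from the reactant at its lowest located minimum; a gap is called only where it is larger than 1.0 kcal/mol; no structure is optimised anew in the solvent model: the geometries are the gas-phase ones.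

In the gas phase the calculation gives 13.1 kcal/mol for the cyclopentyl member and 14.3 kcal/mol for the 2-furyl member, a gap of 1.2 kcal/mol with the cyclopentyl member as the lower.

In a conductor-like polarizable continuum model of acetonitrile, the cyclopentyl member has a barrier of 17.7 kcal/mol and the 2-furyl member one of 18.2 kcal/mol: the two lie 0.5 kcal/mol apart, too close to call.

The change from the gas phase to the conductor-like model of acetonitrile moves the cyclopentyl member's barrier by +4.6 kcal/mol and the 2-furyl member's by +3.9 kcal/mol: the gap (the 2-furyl member's barrier less the cyclopentyl member's) goes from +1.2 kcal/mol to +0.5 kcal/mol and so moves by 0.7 kcal/mol.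

With 46 pairs of 36 reactions of this class counted, the median size of a barrier's move is 2.7 kcal/mol, that of a gap's move 0.4 kcal/mol; 0.7 kcal/mol or less is the move of eight gaps in ten; taken over the 18 pairs whose gap is called in the gas phase: the same order in the conductor-like model of acetonitrile in 14, the other order in none, too close to call in 4; this pair is one of those counted.

If a further pair of this class is in question, the gap in the conductor-like model of acetonitrile is estimated as the gap in the gas phase, plus or minus 0.7 kcal/mol in eight cases of ten; the barriers themselves move at least twice as far: 2.7 kcal/mol in the median against 0.4 kcal/mol; the 0.7 kcal/mol comes from the spread of the gaps' moves and says nothing of the error of the continuum model.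

For this pair the gap's move is 0.7 kcal/mol: within the 0.7 kcal/mol that covers eight cases of ten; and the order that is called in the gas phase cannot be called in the conductor-like model of acetonitrile.

How often such an estimate holds was counted on some computed cases of the class; for further cases it may hold less often.

The gas-phase barriers are better taken from ωB97M-V/def2-TZVP, which on the same geometries gives 22.5 kcal/mol for the cyclopentyl member and 24.5 kcal/mol for the 2-furyl member.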